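We start with what has to be made and broken in `O=C[C:9](/[CH:1]=[CH:5]/COC[CH:6]=[CH2:7])=[CH2:4]>>O=C[C:9]1=[CH:1][C@H:5]2COC[C@@H:6]2[CH2:7][CH2:4]1`. Two new bonds have to be made: C5-C6 forms and C4-C7 forms. In the same step, C5-C1 drops to a single bond, C9-C4 drops to a single bond, C6-C7 drops to a single bond, and C1-C9 rises to a double bond. The product carries a six-membered carbon ring with the aldehyde group on C9, and a five-membered ring holding the oxygen shares C5 and C6 with it.

The step drawn here, read from left to right, is an intramolecular Diels-Alder reaction.

We locate the saddle point and the minima on both sides at B3LYP-D3(BJ)/def2-SVP, and those structures serve for every level on the board. Each other level is a single point on them. At the saddle point, the calculation has the ring fusion trans. Two questions now stand open. How high is the barrier at the geometry's own level? And how far does that number differ from level to level?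

To keep the board straight, unless something else is named, barriers are counted from the reactant at its lowest located minimum and given in electronic energy, in the gas phase, at B3LYP-D3(BJ)/def2-SVP. The calculation gives a barrier of 20.2 kcal/mol above the reactant at its lowest located minimum, in electronic energy at B3LYP-D3(BJ)/def2-SVP in the gas phase. The two minima carry a -36.4 kcal/mol reaction energy between the reactant and the product, each at its lowest located minimum, in electronic energy at B3LYP-D3(BJ)/def2-SVP in the gas phase.

We take the levels name by name, beginning with B3LYP-D3(BJ)/6-31G(d), which keeps the name in front of the slash and puts another basis set behind it. There the step has a barrier of 19.1 kcal/mol above the reactant at its lowest located minimum, in electronic energy at B3LYP-D3(BJ)/6-31G(d)//B3LYP-D3(BJ)/def2-SVP in the gas phase. Its two minima carry a -37.1 kcal/mol reaction energy between the reactant and the product, each at its lowest located minimum, in electronic energy at B3LYP-D3(BJ)/6-31G(d)//B3LYP-D3(BJ)/def2-SVP in the gas phase. As for the shift, set against B3LYP-D3(BJ)/def2-SVP, B3LYP-D3(BJ)/6-31G(d)//B3LYP-D3(BJ)/def2-SVP lowers the barrier, counted from the reactant at its lowest located minimum, by 1.1 kcal/mol; both barriers are in electronic energy in the gas phase.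

Three entries on the board share another name: M06-2X/6-31G(d), M06-2X/6-311+G(d,p) and M06-2X/def2-TZVP. We go through them basis set by basis set. The first of them gives a barrier of 22.0 kcal/mol above the reactant at its lowest located minimum, in electronic energy at M06-2X/6-31G(d)//B3LYP-D3(BJ)/def2-SVP in the gas phase. Beside it we write a -42.1 kcal/mol reaction energy between the reactant and the product, each at its lowest located minimum, in electronic energy at M06-2X/6-31G(d)//B3LYP-D3(BJ)/def2-SVP in the gas phase. On the shift, set against B3LYP-D3(BJ)/def2-SVP, M06-2X/6-31G(d)//B3LYP-D3(BJ)/def2-SVP raises the barrier, counted from the reactant at its lowest located minimum, by 1.8 kcal/mol; both barriers are in electronic energy in the gas phase.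

The second of the three gives a barrier of 23.3 kcal/mol above the reactant at its lowest located minimum, in electronic energy at M06-2X/6-311+G(d,p)//B3LYP-D3(BJ)/def2-SVP in the gas phase. Beside it goes a -38.2 kcal/mol reaction energy between the reactant and the product, each at its lowest located minimum, in electronic energy at M06-2X/6-311+G(d,p)//B3LYP-D3(BJ)/def2-SVP in the gas phase. For this entry, set against B3LYP-D3(BJ)/def2-SVP, M06-2X/6-311+G(d,p)//B3LYP-D3(BJ)/def2-SVP raises the barrier, counted from the reactant at its lowest located minimum, by 3.1 kcal/mol; both barriers are in electronic energy in the gas phase.

The third gives a barrier of 24.1 kcal/mol above the reactant at its lowest located minimum, in electronic energy at M06-2X/def2-TZVP//B3LYP-D3(BJ)/def2-SVP in the gas phase. Its companion is a -36.9 kcal/mol reaction energy between the reactant and the product, each at its lowest located minimum, in electronic energy at M06-2X/def2-TZVP//B3LYP-D3(BJ)/def2-SVP in the gas phase. Here too we note the shift: set against B3LYP-D3(BJ)/def2-SVP, M06-2X/def2-TZVP//B3LYP-D3(BJ)/def2-SVP raises the barrier, counted from the reactant at its lowest located minimum, by 3.9 kcal/mol; both barriers are in electronic energy in the gas phase.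

One name remains, ωB97X-D/6-311+G(d,p). On the same structures we write down a barrier of 24.3 kcal/mol above the reactant at its lowest located minimum, in electronic energy at ωB97X-D/6-311+G(d,p)//B3LYP-D3(BJ)/def2-SVP in the gas phase. The minima on both sides carry a -40.7 kcal/mol reaction energy between the reactant and the product, each at its lowest located minimum, in electronic energy at ωB97X-D/6-311+G(d,p)//B3LYP-D3(BJ)/def2-SVP in the gas phase. The entry closes with its shift: set against B3LYP-D3(BJ)/def2-SVP, ωB97X-D/6-311+G(d,p)//B3LYP-D3(BJ)/def2-SVP raises the barrier, counted from the reactant at its lowest located minimum, by 4.1 kcal/mol; both barriers are in electronic energy in the gas phase.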